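Fluorine atoms, methyl groups and a trifluoromethyl group sit on or next to the reacting atoms of `F[C:5]F.C[C:9](C)=[CH:6]C(F)(F)F>>C[C:9]1(C)[C:5](F)(F)[C@H:6]1C(F)(F)F`. The step drawn here, read from left to right, is an addition of a singlet carbene to an alkene (cyclopropanation). The left side holds two separate molecules. One of them, `F[C:5]F`, is difluorocarbene: a neutral carbon atom, C5, which carries two fluorine atoms and, as drawn, has two bonds and no hydrogen. The other, `C[C:9](C)=[CH:6]C(F)(F)F`, is an open-chain alkene of five carbon atoms, and its double bond joins C9 to C6. C9 bears two methyl groups, whereas C6 bears one hydrogen and the trifluoromethyl group. The right side holds one molecule, `C[C:9]1(C)[C:5](F)(F)[C@H:6]1C(F)(F)F`, a cyclopropane: a ring of three carbon atoms. Two bonds form on the way to it, C5-C9 and C5-C6, and both end at the carbene carbon, which has four bonds in the product as drawn. C9-C6 drops to a single bond in the same step. Neither reactant has a stereocentre as drawn. In the product C6 is a stereocentre, and the drawing gives it one definite configuration; C5 with its two fluorine atoms and C9 with its two methyl groups are not stereocentres.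

Energies, geometries and harmonic frequencies alike come from B3LYP-D3(BJ)/def2-SVP, gas phase; for both reaction energies the reactant side's energy is taken off the product side's: a difference between the separate, relaxed molecules of the two sides; the class is one in which two molecules become one. This step has an electronic reaction energy of -54.3 kcal/mol; with zero-point energy it stands at -50.0 kcal/mol: a correction of +4.3 kcal/mol. The correction is a change in zero-point energy, the energy that every vibration keeps even at absolute zero: where two molecules join, part of their translation and rotation turns into new vibrations, which add to the product side's zero-point energy. Over all 22,029 computed steps in which two molecules become one, whatever their class, none larger than 28 non-hydrogen atoms, around a median of +4.5 kcal/mol, four in five of the corrections lie from +3.4 kcal/mol to +5.6 kcal/mol; for a similar step of a class not counted here: add 4.5 kcal/mol to its electronic reaction energy; margin 1.1 kcal/mol. That margin comes from the classes counted, most of them cycloadditions, and holds less often outside them. In this class by itself 134 steps are counted: a median correction of +4.0 kcal/mol, with four in five from +3.6 kcal/mol to +4.3 kcal/mol; this step's own correction lies at the upper end of that range. To estimate the reaction energy with zero-point energy of a further step of this class, add 4.0 kcal/mol to its electronic reaction energy and allow 0.4 kcal/mol, that range's farthest reach from its median; the margins told here describe the correction's spread, not the reaction energy's accuracy. For this step the coarser estimate is -49.8 kcal/mol, the computed value -50.0 kcal/mol: 0.2 kcal/mol away, inside the coarser rule's margin of 1.1 kcal/mol. The class's rule, worked likewise: -54.3 kcal/mol plus 4.0 kcal/mol gives -50.3 kcal/mol, 0.3 kcal/mol from the computed -50.0 kcal/mol, inside the class's margin of 0.4 kcal/mol; on this step the rule by the count of molecules is the closer of the two.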